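What did the forecaster have in front of it? Two drawn structures, the list of bonds that change, the level and the medium. No length, no energy, no bond order. I start from the same place.

The structures: `C[C:5]#[N+:6][O-:1].O=C1CC[CH:8]=[C:4]1Br>>C[C:5]1=[N:6][O:1][C@@:4]2(Br)C(=O)CC[C@@H:8]12`. To fix the names, partner A is `C[C:5]#[N+:6][O-:1]`, which bears O1, C5 and N6, and partner B is `O=C1CC[CH:8]=[C:4]1Br`, which bears C4 and C8. I read off the drawing what has to happen. C5-C8 forms. O1-C4 forms. C4 carries the bromine and sits next to the carbonyl carbon. C8 is the other alkene carbon, one position further from the carbonyl group. The reacting atoms O1, N6, C5, C8 and C4 close a ring of five atoms, and the product has that new ring fused to the carbocycle.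

Now the forecast, step by step. The forecaster reasoned that the filled orbital of the three-atom partner would donate into the empty orbital of the alkene. It reasoned that this empty orbital would weigh most heavily on C8. The bond to C8 should therefore be the shorter of the two new contacts at the saddle point. The forecaster thought that the bromine and the coming quaternary centre at C4 would keep the oxygen at a greater distance. On the barrier, the forecaster argued that a small linear partner and strong new bonds should keep the climb moderate. It expected the bromine, the ring fusion and the quaternary centre to add some cost on top. On the look of the saddle point, the forecaster reasoned that the energy released should bring it before the midpoint. It concluded that the uneven pair of bonds would still make the transition state central.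

I go to the geometry. At the carbon end, the optimised saddle point has C5-C8 measuring 2.08 Å at the transition state. The forecast of 2.15 Å for C5-C8 came out 0.07 Å too long, which counts as a hit. For scale, the finished bond shows C5-C8 measuring 1.51 Å at the product end of the path.

Then the oxygen end. The same structure has O1-C4 measuring 2.46 Å at the transition state. For this contact, the forecast of 2.45 Å for O1-C4 came out 0.01 Å too short, which counts as a hit. The finished bond shows O1-C4 measuring 1.42 Å at the product end of the path.

Lengths are settled. Next question: how high is the climb? A convention comes before any energy: barriers are counted from the separated molecules; unless something else is named they are given in electronic energy, in the gas phase, at PBE0-D3(BJ)/def2-TZVP//B3LYP-D3(BJ)/def2-SVP. I look at the cost of bending the partners. In the calculation, the electronic distortion energy of partner A at B3LYP-D3(BJ)/def2-SVP in the gas phase, 18.2 kcal/mol, is larger than that of partner B, 6.7 kcal/mol. Set against these stands an electronic interaction energy of -15.5 kcal/mol between the two distorted partners at the transition state at B3LYP-D3(BJ)/def2-SVP in the gas phase. The bookkeeping closes: the 18.2 kcal/mol of electronic energy to distort partner A, the 6.7 kcal/mol of electronic energy to distort partner B and the electronic interaction energy of -15.5 kcal/mol between them add up to the barrier of 9.4 kcal/mol in electronic energy above the separated molecules at B3LYP-D3(BJ)/def2-SVP in the gas phase. That was the geometry level. With the larger basis the calculation gives a barrier in electronic energy above the separated molecules at PBE0-D3(BJ)/def2-TZVP//B3LYP-D3(BJ)/def2-SVP in the gas phase that comes to 12.2 kcal/mol. On the height, the blind forecast of 13.0 kcal/mol for the barrier in electronic energy above the separated molecules at PBE0-D3(BJ)/def2-TZVP//B3LYP-D3(BJ)/def2-SVP in the gas phase came out 0.8 kcal/mol too high, which counts as a hit.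

Where does the path end? The product side shows a -39.2 kcal/mol reaction energy in electronic energy between the separate, relaxed molecules of the two sides at PBE0-D3(BJ)/def2-TZVP//B3LYP-D3(BJ)/def2-SVP in the gas phase.

One question is left: how far have the bonds come at the saddle point? A word on the measure: bond orders are Wiberg bond orders in the IAO basis, at B3LYP-D3(BJ)/def2-SVP. For the carbon-carbon contact, C5-C8 stands at 36% of its change in bond order at the transition state. For the oxygen contact, O1-C4 stands at 17% of its change in bond order. Over both, the two forming bonds have made 27% of their change in bond order on average. As to the place of the saddle point on the path, the blind forecast that the transition state would be central does not hold: this is an early transition state.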